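`C[CH:3]([NH2:4])[CH2:1][C:7]#N`

C3 carries a methyl group and an amino group, the methylene C1 sits next to it, and C1 in turn bears the cyano group, whose carbon is C7: `C[CH:3]([NH2:4])[CH2:1][C:7]#N>>C[CH:3]=[CH2:1].N#[C:7][NH2:4]`. On the right of the arrow stand propene and cyanamide, and the cyano group now sits on the nitrogen N4. Reading the drawing bond by bond, N4-C7 forms, C1-C7 breaks, C3-N4 breaks, and C3-C1 rises to a double bond. The reacting atoms N4, C3, C1 and C7 form a ring of four atoms at the transition state.

The forecaster reasoned that a four-centre fragmentation with two bonds breaking and only one forming would be costly. The forecaster thought that no group on C3 or C1 would offer much help. The forecaster expected N4 reaching for C7 to be the driving event. It reasoned that C1-C7 would weaken first, since C7 would shed the electron density it gained by loosening its bond to C1. The forecaster expected C3-N4 to let go only once C7 had mostly passed to nitrogen, and it mistakenly thought the electrons of that bond would then go toward C3 to make the double bond; in such a sequence they would leave with N4, and the electrons of C1-C7 would make the double bond. It pictured two stages through a single transition state, the first like a substitution and the second like an elimination. The forecaster concluded that the first stage would be the heavy part and that the transition state should sit roughly midway along the path.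

Now to the calculation. Energies are given in electronic energy at B3LYP-D3(BJ)/def2-SVP in the gas phase, unless something else is named, and a barrier is counted from the minimum at the reactant end of the path. For the bonds, by bond order is meant the Wiberg bond order in the IAO basis, by charge the IAO charge. The bonds to watch are N4-C7, C1-C7 and C3-N4. 2% into the stretch of the path in which the bonds change, the electronic energy at B3LYP-D3(BJ)/def2-SVP in the gas phase stands at 23.5 kcal/mol above the minimum at the reactant end of the path; N4-C7 is 2.07 Å long (bond order 0.14), C1-C7 is 1.49 Å long (1.02), C3-N4 is 1.47 Å long (0.99).

N4 is bonded to C3 on the left of the arrow and to C7 on the right. Where does the transition state lie? The transition state lies at 53% of the stretch of the path in which the bonds change. The blind forecast that the transition state would be central holds: judged by how far the bond changes have come at the transition state, 53% on average (under 40% early, over 60% late), the transition state is central; the per cent of the stretch says where it lies on the way, which is another measure.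

How high is that point? The climb comes out as a barrier in electronic energy above the minimum at the reactant end of the path at ωB97M-V/def2-TZVP//B3LYP-D3(BJ)/def2-SVP in the gas phase that comes to 82.6 kcal/mol. Beside it stands a barrier in electronic energy above the minimum at the reactant end of the path at B3LYP-D3(BJ)/def2-SVP in the gas phase that comes to 74.1 kcal/mol. The blind forecast of 62.0 kcal/mol for the barrier in electronic energy above the minimum at the reactant end of the path at B3LYP-D3(BJ)/def2-SVP in the gas phase was 12.1 kcal/mol too low.

Do the bonds change together or one after the other? Along the path C1-C7 lags behind N4-C7. Two of the bonds are left to compare, C1-C7 and C3-N4. The blind forecast that C1-C7 would change before C3-N4 along the path stays open: the calculation does not settle it. Next, the form of the whole path. The forecast that the path would run in two stages does not hold: the path runs in one stage.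

Turning to the far side of the stretch, the atoms to look at are C1, C7 and N4. 99% into the stretch of the path in which the bonds change, the electronic energy at B3LYP-D3(BJ)/def2-SVP in the gas phase stands at 43.0 kcal/mol above the minimum at the reactant end of the path; N4-C7 is 1.36 Å long (bond order 1.15), C1-C7 is 2.28 Å long (0.10), C3-N4 is 2.52 Å long (0.02). At 99% of that stretch the path is not yet at its end: the energy there lies 23.9 kcal/mol above the minimum at the product end of the path. The calculation gives a reaction energy of 19.1 kcal/mol in electronic energy between the minima at the two ends of the path at B3LYP-D3(BJ)/def2-SVP in the gas phase.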